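What sits on the atoms that react? The reaction as drawn is `CC(=O)[CH:4]=[N+:6]=[N-:7].CC(C)(C)[C:5]#[C:3]C>>CC(=O)[C@H:4]1[N:6]=[N:7][C:3](C)=[C:5]1C(C)(C)C`. C4 of the diazo compound carries an acetyl group and one hydrogen, and it is bonded to N6, with N7 at the end of the chain. In the alkyne, C5 bears a tert-butyl group and C3 bears a methyl group.

As drawn, from left to right, this step is a 1,3-dipolar cycloaddition of a diazo compound to an alkyne.

Which bonds have to change? Two bonds form, C4-C5 and N7-C3. C4-N6 drops to a single bond. The new ring holds C4, N6, N7, C3 and C5, five atoms in all, with one double bond between N6 and N7 and another between C3 and C5.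

How high should the barrier be? The forecaster reasoned that the acetyl group would pull electron density out of the dipole and make it less reactive. It expected no activation from the alkyne with its two alkyl groups. The forecaster expected a further cost from the tert-butyl group coming close to the acetyl-bearing C4.

What should the step release? The forecaster reasoned that trading a pi bond of the alkyne and the cumulated bonding of the dipole for two new sigma bonds would pay strongly. It expected the lost conjugation of the diazo compound and the nearness of the tert-butyl group to trim that gain.

Now for the calculation itself, where the level is ωB97M-V/def2-TZVP//B3LYP-D3(BJ)/def2-SVP in the gas phase, the energies are given in electronic energy and a barrier is counted from the complex of the two partners, unless something else is named. The saddle point stands at a 26.3 kcal/mol barrier at ωB97M-V/def2-TZVP//B3LYP-D3(BJ)/def2-SVP in the gas phase, in electronic energy, above the complex of the two partners. The blind forecast of 22.0 kcal/mol for the barrier in electronic energy above the complex of the two partners at ωB97M-V/def2-TZVP//B3LYP-D3(BJ)/def2-SVP in the gas phase came out 4.3 kcal/mol too low.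

What becomes of that number as the kind of energy changes? The first move gives a 26.6 kcal/mol barrier at ωB97M-V/def2-TZVP//B3LYP-D3(BJ)/def2-SVP in the gas phase, in electronic energy with zero-point energy, above the complex of the two partners. Next comes a 25.4 kcal/mol barrier at ωB97M-V/def2-TZVP//B3LYP-D3(BJ)/def2-SVP in the gas phase, in enthalpy, above the complex of the two partners. Free energy then brings a 30.9 kcal/mol barrier at ωB97M-V/def2-TZVP//B3LYP-D3(BJ)/def2-SVP in the gas phase, in free energy (harmonic, 1 atm), above the complex of the two partners. The treatment of the low modes leaves a 28.9 kcal/mol barrier at ωB97M-V/def2-TZVP//B3LYP-D3(BJ)/def2-SVP in the gas phase, in free energy (low modes after Grimme, 1 atm), above the complex of the two partners.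

The standard state is the last thing to vary. The standard state of a free energy for dissolved species is the fixed reference concentration at which each species is counted. On that reference the harmonic treatment gives a 30.9 kcal/mol barrier at ωB97M-V/def2-TZVP//B3LYP-D3(BJ)/def2-SVP in the gas phase, in free energy (harmonic, 1 M), above the complex of the two partners. The treatment of the low modes gives a 28.9 kcal/mol barrier at ωB97M-V/def2-TZVP//B3LYP-D3(BJ)/def2-SVP in the gas phase, in free energy (low modes after Grimme, 1 M), above the complex of the two partners.

What happens when only the method changes? Keeping the structures of the saddle point and of the minima on both sides as B3LYP-D3(BJ)/def2-SVP gave them, the barrier in electronic energy above the complex of the two partners in the gas phase is 24.4 kcal/mol at B3LYP-D3(BJ)/def2-SVP, 26.7 kcal/mol at B3LYP/6-31G(d), 25.5 kcal/mol at M06-2X/6-31G(d) and 26.3 kcal/mol at ωB97M-V/def2-TZVP. The shifts against the level of the geometry come next. Set against B3LYP-D3(BJ)/def2-SVP, B3LYP/6-31G(d)//B3LYP-D3(BJ)/def2-SVP raises the barrier, counted from the complex of the two partners, by 2.3 kcal/mol; both barriers are in electronic energy in the gas phase. Likewise, set against B3LYP-D3(BJ)/def2-SVP, M06-2X/6-31G(d)//B3LYP-D3(BJ)/def2-SVP raises the barrier, counted from the complex of the two partners, by 1.1 kcal/mol; both barriers are in electronic energy in the gas phase.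

Where does the step lead? The path ends with a reaction energy of -36.4 kcal/mol at B3LYP-D3(BJ)/def2-SVP in the gas phase, in electronic energy, between the minima at the two ends of the path. The same path ends with a reaction energy of -41.7 kcal/mol at ωB97M-V/def2-TZVP//B3LYP-D3(BJ)/def2-SVP in the gas phase, in electronic energy, between the minima at the two ends of the path. The blind forecast of -38.0 kcal/mol for the reaction energy in electronic energy between the minima at the two ends of the path at ωB97M-V/def2-TZVP//B3LYP-D3(BJ)/def2-SVP in the gas phase came out 3.7 kcal/mol too high.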